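What the forecaster could see were the drawn structures, the bonds that change, and the setting of the calculation; what it could not see was any computed number. The two reactants are `C[C:8]#[N:9]` and `C=[C:4](C)[CH:3](C)[NH2:7]`, and the products are `[H]/[N:7]=[CH:3]\C` and `C=[C:4](C)/[C:8](C)=[N:9]\[H]`. Read off the drawings, two bonds form and two break. C4-C8 forms between the alkenyl carbon of the amine and the nitrile carbon, and N9-H7 forms at the nitrile nitrogen. C3-C4 breaks, and N7-H7 breaks. In the drawn products C3-N7 rises to a double bond, and the triple bond C8-N9 of the nitrile appears as a double bond in the imine. The six reacting atoms H7, N7, C3, C4, C8 and N9 can be written as a closed array.

On the barrier, the forecaster reasoned that a six-membered array should be geometrically comfortable. It reasoned as well that the bonds to be cut are strong ones, a carbon-carbon sigma bond and a bond from nitrogen to hydrogen, and that both would have to be weakened at the transition state. The forecaster judged the nitrile carbon a poor acceptor for an incoming carbon, since it thought the nitrile pi system stabilised and the product imine less stable than the nitrile it replaces. The methyl groups on C3 and C4 were expected to give some help by stabilising a partial positive character at C3, and the forecaster thought that none of the substituents would offer strong electronic assistance. From these considerations it expected a high barrier.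

On the geometry, the forecaster pictured a hydrogen that would be close to N9 at the transition state. It expected the new carbon-carbon bond C4-C8 to remain long there, since it thought that bond formation between a migrating alkenyl carbon and a nitrile carbon would be the less advanced of the two events. As to overall character, the forecaster expected a transition state balanced between reactants and products, that is, a central one.

The energies are electronic energies at B3LYP-D3/TZVP in the gas phase, each side as the set optimised it, each molecule on its own: the energies and the saddle point come from the RGD1 data set, which assigned the saddle point to this reaction with a trained classifier and reports no path followed from it at a DFT level. Ours are the bond orders (Wiberg, IAO basis) and the IAO charges, at B3LYP-D3(BJ)/def2-SVP on the set's geometries.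

The review of the case can begin with the geometry of the saddle point, where the reacting atoms form a ring of six atoms. For the new carbon-carbon contact the optimised structure has C4-C8 measuring 1.75 Å at the transition state. On this distance, the forecast of 2.20 Å for C4-C8 came out 0.45 Å too long. The hydrogen is the next item, and the same structure shows N9-H7 measuring 1.56 Å. The forecast of 1.30 Å for N9-H7 came out 0.26 Å too short. The two breaking bonds complete the picture of the ring, with C3-C4 measuring 2.08 Å and N7-H7 measuring 1.09 Å.

The bond orders describe the same structure in another measure. Among the forming bonds, the bond order of N9-H7 at the transition state, 0.22, is smaller than that of C4-C8, 0.67. Among the breaking bonds, the bond order of C3-C4 at the transition state, 0.42, is smaller than that of N7-H7, 0.68. The two bonds that change only in order appear as C3-N7 with a bond order of 1.39 at the transition state and C8-N9 with a bond order of 2.26. Expressed as shares of the change between reactant and product, C4-C8 has made 67% of its change in bond order, and N9-H7 has made 24% of its change in bond order. For the breaking pair, C3-C4 has made 57% of its change in bond order, and N7-H7 has made 27% of its change in bond order. Two of the pairwise comparisons that the numbers do settle concern the carbon skeleton against the hydrogen: C4-C8 is further along than N9-H7 at the transition state, and at the transition state, C3-C4 is further along than N7-H7. The forecaster's guess that C4-C8 formation would be less advanced than the hydrogen transfer does not hold. The spread among the four is condensed in a synchronicity of 0.72 at the transition state. Averaged over them, the four forming and breaking bonds have made 44% of their change in bond order on average at the transition state. Regarding the character of the saddle point as a whole, the blind forecast that the transition state would be central holds: this is a central transition state.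

The energies remain. Between the two sides the data set gives an 8.9 kcal/mol reaction energy. For the back reaction there is a 53.1 kcal/mol reverse barrier above the separate products. In the forward direction the saddle point corresponds to a barrier above the separate reactants that comes to 62.0 kcal/mol. For this last quantity, the blind forecast of 55.0 kcal/mol for the barrier came out 7.0 kcal/mol too low.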